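The question is which bonds change in this step and how far its barrier is corrected. As drawn in `O[C@H:1]1[CH2:3][C@H:2]2N[C@@H:6]12>>O[CH:1]=[CH:6]N[CH:2]=[CH2:3]`, the hydroxyl group sits on C1, and the ring nitrogen sits on C2 and C6. Sorted by what happens to the bonds, this step stands with steps that start from one molecule, from two public data sets, recomputed at one level, in which likewise two carbon-carbon bonds break and two carbon-carbon single bonds become double bonds. The class takes in which changing bonds share an atom and leaves out all else in a structure; in size the members go up to 10 non-hydrogen atoms. The reactant is a fused bicycle: a ring of four carbons, C1, C3, C2 and C6, and a three-membered ring of C2, C6 and the nitrogen, which carries one hydrogen. C1 bears the hydroxyl group and one hydrogen, and its ring neighbours are C3 and C6. C3 is a methylene carbon joined to C1 and C2. C2 and C6 each bear one hydrogen. Among the reacting atoms, C3 is the one with no oxygen or nitrogen on it. C1-C3 breaks and C2-C6 breaks. C1-C6 rises to a double bond, and C3-C2 rises to a double bond. At the saddle point the reacting atoms form a ring of four atoms. Both drawn rings are gone in the product `[CH2:3]=[CH:2]N[CH:6]=[CH:1]O`, an open chain in which the nitrogen links two alkene units: one ends in C1 with its hydroxyl group, the other in the methylene end C3. In this class one molecule passes through the saddle point; its barriers here are measured from the minimum at the reactant end of the path, at B3LYP-D3(BJ)/def2-SVP, gas phase, on that level's own geometries and harmonic frequencies. Zero-point energy is what a molecule's vibrations keep at absolute zero; a barrier takes in its change from starting point to saddle point. -3.6 kcal/mol: that is the correction of this step, whose barrier is 72.1 kcal/mol in electronic energy and 68.5 kcal/mol with zero-point energy. Among 63 steps of this class the correction runs from -4.4 kcal/mol to -2.0 kcal/mol in four cases of five, with -3.1 kcal/mol as its median; the step told here lies inside that range. An estimate for a further step of the class: its electronic barrier with 3.1 kcal/mol taken off, give or take 1.3 kcal/mol; at least four counted steps in five bear that out. What the median correction gives here, 69.0 kcal/mol, misses the computed 68.5 kcal/mol by 0.5 kcal/mol: inside the margin.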